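We begin at the reactant end of the path, where every bond stands as drawn. On the board we write the whole step with its labels: `C[C:7]#[N+:1][O-:4].CN(C)[C:9]#[C:2]C>>CN(C)[c:9]1[c:7](C)[n:1][o:4][c:2]1C`. The step drawn here, read from left to right, is a 1,3-dipolar cycloaddition of a nitrile oxide to an alkyne.

Take the left-hand partner. C7 carries a methyl group and a triple bond to N1, N1 carries the formal positive charge and a single bond to O4, and O4 carries the formal negative charge. Now the right-hand partner. C9 and C2 share a triple bond, with the dimethylamino group on C9 and a methyl group on C2. At this end of the path C7 has no bond to C9, and O4 has no bond to C2.

Now we read the right-hand side of the arrow. The product holds a ring of five atoms: going round it we meet C9, C7, N1, O4 and C2. The methyl groups stay on C7 and C2, and the dimethylamino group stays on C9. Two bonds form, C7-C9 and O4-C2, and each joins an end of one partner to an end of the other. The ring also contains N1-O4, C7-N1 and C9-C2, which link atoms that are already bonded on the left of the arrow.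

That much we can read off the drawing. From here on we go to the calculation. For all the energies that come, the level is B3LYP-D3(BJ)/def2-SVP in the gas phase, the energies are given in electronic energy and a barrier is counted from the complex of the two partners, unless something else is named. For the bonds, bond orders are Wiberg bond orders in the IAO basis and charges are IAO charges.

Where does the transition state lie? The transition state is reached at 24% of the stretch of the path in which the bonds change.

At that place on the path we look at C7 and C9, then at O4 and C2. The point at 24% of the stretch of the path in which the bonds change has an electronic energy at B3LYP-D3(BJ)/def2-SVP in the gas phase of 21.7 kcal/mol above the complex of the two partners, with 2.22 Å for C7-C9 (bond order 0.27), 2.35 Å for O4-C2 (0.20). How far have the two forming bonds come by this point, counted in bond order? The two forming bonds have made 20% of their change in bond order at the transition state, on average: by that measure (under 40% early, over 60% late) it is early; where it lies on the way, in per cent of the stretch, is another measure. How high is the climb from the complex? The calculation gives a 21.7 kcal/mol barrier in electronic energy above the complex of the two partners at B3LYP-D3(BJ)/def2-SVP in the gas phase, and right beside it stands a 23.6 kcal/mol barrier in electronic energy above the complex of the two partners at ωB97M-V/def2-TZVP//B3LYP-D3(BJ)/def2-SVP in the gas phase. Along the path the bonds change in one stage.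

We now go on along the path and look again at C7 and C9, O4 and C2. The point at 97% of the stretch of the path in which the bonds change has an electronic energy at B3LYP-D3(BJ)/def2-SVP in the gas phase of 54.4 kcal/mol below the complex of the two partners, with 1.49 Å for C7-C9 (bond order 1.13), 1.49 Å for O4-C2 (1.02). The point at 97% of that stretch is not the path's end: its energy stands 16.6 kcal/mol above the minimum at the product end of the path. The calculation finds a -71.0 kcal/mol reaction energy in electronic energy between the minima at the two ends of the path at B3LYP-D3(BJ)/def2-SVP in the gas phase.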